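Two bonds have to be made in `[CH2:5]=[S+:1][O-:9].c1cncc(C[C:8]#[CH:7])c1>>c1cncc(C[C:8]2=[CH:7][CH2:5][S:1][O:9]2)c1`: C5-C7 and O9-C8. No bond has to break outright, yet C5-S1 drops to a single bond, and the triple bond C7-C8 ends as a double bond. As drawn, from left to right, this step is a 1,3-dipolar cycloaddition of a sulfine (a thiocarbonyl oxide) to an alkyne. Partner A is `[CH2:5]=[S+:1][O-:9]`, which bears S1, C5 and O9, and partner B is `[CH:7]#[C:8]Cc1cccnc1`, which bears C7 and C8.

In partner A, S1 carries the formal positive charge and O9 the formal negative charge, while C5 is a methylene end doubly bonded to S1. In partner B, C7 is the terminal alkyne carbon with its hydrogen, and C8 bears the methylene link to the pyridine ring. S1 and O9 stay bonded, so the new bonds close a five-membered ring of S1, C5, C7, C8 and O9.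

The drawing leaves several matters open. Do C5-C7 and O9-C8 form in a single event, or does an intermediate lie between them? Which of them comes first along the path? Which partner hands electrons to the other? How high is the climb, and where does the step end?

The path runs in one stage, and the saddle point is early. The optimised structure at the saddle point has lengths of 2.13 Å for C5-C7 and 2.34 Å for O9-C8 at the transition state, along with a single imaginary frequency of 448i cm-1. For comparison, the finished ring has a C5-C7 distance of 1.51 Å at the product end of the path and an O9-C8 distance of 1.36 Å.

How far has each bond come? Here by bond order is meant the Wiberg bond order in the IAO basis, by charge the IAO charge, at B3LYP-D3(BJ)/def2-SVP. As for the sequence, along the path C5-C7 changes before O9-C8, and C5-C7 is further along than O9-C8 at the transition state. The bond order of O9-C8 at the transition state, 0.23, is smaller than that of C5-C7, 0.38. C5-C7 stands at 37% of its change in bond order at the transition state, while O9-C8 stands at 22% of its change in bond order. The pair of forming bonds stands at a synchronicity of 0.73 at the transition state. Among the bonds present from the outset, the calculation has a bond order of 1.37 for C5-S1 at the transition state, a bond order of 2.49 for C7-C8 and a bond order of 1.18 for S1-O9.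

The question of electron flow can be put to the frontier orbitals and then to the charges. The gap from the HOMO of partner B to the LUMO of partner A at B3LYP-D3(BJ)/def2-SVP, 4.7 eV, is smaller than the gap from the HOMO of partner A to the LUMO of partner B at B3LYP-D3(BJ)/def2-SVP, 6.4 eV. Partner B has given up 0.07 e of charge at the transition state, and partner A has taken up 0.07 e of charge at the transition state.

The remaining questions concern energy. Unless something else is named, an energy here is an electronic energy at ωB97M-V/def2-TZVP on geometries from B3LYP-D3(BJ)/def2-SVP in the gas phase and a barrier is counted from the separated molecules. In the calculation the climb comes to a 20.3 kcal/mol barrier above the separated molecules, in electronic energy at ωB97M-V/def2-TZVP//B3LYP-D3(BJ)/def2-SVP in the gas phase. The step ends with a reaction energy that comes to -54.3 kcal/mol between the separate, relaxed molecules of the two sides, in electronic energy at ωB97M-V/def2-TZVP//B3LYP-D3(BJ)/def2-SVP in the gas phase.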